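How close can somebody come to this transition state from the drawing alone, and in which direction does each estimate miss?

That is best answered item by item, so let us start with what the forecaster could see, and what not. The forecaster saw the structures and the bonds that change. No number of the calculation reached it, neither an energy nor a length. Here is the step that lay on the desk: `[N-:4]=[N+:3]=[O:6].COC(OC)[CH:9]=[C:1](C)C>>COC(OC)[C@H:9]1[N:4]=[N:3][O:6][C:1]1(C)C`. The step drawn here, read from left to right, is a 1,3-dipolar cycloaddition of nitrous oxide to an alkene. Partner A is `[N-:4]=[N+:3]=[O:6]`, which bears N3, N4 and O6, and partner B is `COC([CH:9]=[C:1](C)C)OC`, which bears C1 and C9.

Read the drawing slowly with me. In partner B, C1 carries two methyl groups, and C9 carries one hydrogen and a carbon with two methoxy groups. In partner A the chain runs N4, N3, O6, with N3 in the middle. Two new bonds form, O6-C1 and N4-C9. C1-C9 drops to a single bond, and O6-N3 drops to a single bond as well. The product is a five-membered ring. Its members, in order round the ring, are C9, N4, N3, O6 and C1. Keep the two forming bonds in mind, for their lengths come back below.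

Four things remain to be estimated from that drawing: the height of the barrier, the two forming lengths at the transition state, and the position of that transition state along the path. With only the drawing, what would one expect? Follow the argument as you would at the blackboard, with no computer at hand.

The forecaster reasoned that nitrous oxide is a sluggish partner. It thought that the ends of this molecule are poorly polarisable and that the linear molecule must bend on the way to the ring. That bending was expected to cost energy. The forecaster judged, probably mistakenly, that the two methyl groups make C1 the more electron-rich end; such groups usually push the π electrons towards the far carbon, here C9. It argued from its premise that joining C1 to the oxygen should ease the barrier somewhat, taking the oxygen, probably wrongly, for the electrophilic end, which in nitrous oxide is usually the terminal nitrogen. It also expected the two methyl groups to work against the new carbon-oxygen bond.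

For the lengths, the forecaster reasoned, again probably mistakenly, that the nitrogen end is the better nucleophilic partner, a role that usually falls to the oxygen. It expected N4-C9 to run ahead and O6-C1 to lag. The forecaster pictured the dipole as already well bent at that point. It expected the transition state to sit centrally.

Now the calculation, with each estimate judged at the point where its number appears. The path has a single stage. Its saddle point has a single imaginary frequency of 436i cm-1. O6-C1 makes up 42% of the stretching of the two forming bonds in the imaginary mode, and N4-C9 makes up 58% of the stretching of the two forming bonds in the imaginary mode.

Take the carbon-oxygen bond next. The optimised structure has O6-C1 at 2.13 Å at the transition state. The forecast of 2.35 Å for O6-C1 proved 0.22 Å too long. On the nitrogen side the same structure shows N4-C9 at 2.01 Å. The forecast of 2.05 Å for N4-C9 proved 0.04 Å too long, which counts as a hit. For comparison, the path ends with O6-C1 at 1.46 Å at the product end of the path and N4-C9 at 1.48 Å.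

How far have the bonds come at the saddle point? By bond order is meant the Wiberg bond order in the IAO basis, by charge the IAO charge, at B3LYP-D3(BJ)/def2-SVP. The bond order of O6-C1 at the transition state, 0.29, is smaller than that of N4-C9, 0.44. Beside these stand a C1-C9 bond order of 1.42 at the transition state, an O6-N3 bond order of 1.39 and an N4-N3 bond order of 2.08. Counted as progress, O6-C1 has made 33% of its change in bond order, and N4-C9 has made 45% of its change in bond order. The same structure has a synchronicity of 0.85 at the transition state. On average the two forming bonds stand at 39% of their change in bond order at the transition state. The blind forecast that the transition state would be central does not hold: the saddle point is early.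

Then the electrons. Partner B has given up 0.19 e of charge at the transition state, and partner A has taken up 0.19 e of charge at the transition state.

Only the energies remain. Here the level is ωB97M-V/def2-TZVP//B3LYP-D3(BJ)/def2-SVP in the gas phase, energies are told in electronic energy and a barrier is measured from the complex of the two partners, save where something else is named. Partner B offers the HOMO of partner B at -6.7 eV at B3LYP-D3(BJ)/def2-SVP, and partner A offers the LUMO of partner A at -0.5 eV at B3LYP-D3(BJ)/def2-SVP. The gap from the HOMO of partner A to the LUMO of partner B at B3LYP-D3(BJ)/def2-SVP, 9.7 eV, is larger than the gap from the HOMO of partner B to the LUMO of partner A at B3LYP-D3(BJ)/def2-SVP, 6.2 eV. Over the whole step the calculation has a reaction energy that comes to -7.6 kcal/mol in electronic energy between the minima at the two ends of the path at ωB97M-V/def2-TZVP//B3LYP-D3(BJ)/def2-SVP in the gas phase.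

And how high is the climb itself? One set of structures, the saddle point and the minima on both sides as optimised at B3LYP-D3(BJ)/def2-SVP, gives a barrier in electronic energy above the complex of the two partners in the gas phase of 27.4 kcal/mol at B3LYP-D3(BJ)/def2-SVP, 25.4 kcal/mol at B3LYP-D3(BJ)/6-31G(d), 29.4 kcal/mol at B3LYP-D3(BJ)/def2-TZVP, 30.9 kcal/mol at ωB97X-D/6-311+G(d,p) and 31.4 kcal/mol at ωB97M-V/def2-TZVP. The blind forecast of 27.0 kcal/mol for the barrier in electronic energy above the complex of the two partners at ωB97M-V/def2-TZVP//B3LYP-D3(BJ)/def2-SVP in the gas phase proved 4.4 kcal/mol too low.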